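`C[OH:7].NC(=O)[N:5]=[O:1]`

The forecaster thought first of a ring: the four reacting atoms N5, O1, H7 and O7 would have to close up on one another in a single move. The forecaster reasoned that H7 would have to be shared between two oxygens at an angle away from linear, and it reasoned that this geometry should push the barrier up. The forecaster argued that the amide carbonyl next to N5 should make that nitrogen a strong electrophile, so that attack by O7 could run on while H7 would leave O7 only in part. The forecaster judged that the nitrogen-oxygen pi bond would be weak, and it reasoned that this should take something off the barrier. With the heavy-atom bond formed in part and the proton in transit, the forecaster concluded that the saddle point would lie centrally.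

Now let us put the molecules on the board and go through it. We write `C[OH:7].NC(=O)[N:5]=[O:1]>>C[O:7][N:5](C(N)=O)[OH:1]`, and partner A is `NC(=O)[N:5]=[O:1]`, which bears O1 and N5, and partner B is `C[OH:7]`, which bears O7 and H7. From the drawing we read what has to happen. N5-O7 forms, O1-H7 forms, O7-H7 breaks, and N5-O1 drops to a single bond. The reacting atoms form a ring of four at the transition state.

We begin with the geometry of that ring. On the heavy-atom side the optimised structure has N5-O7 measuring 1.69 Å at the transition state, and we can set beside it N5-O7 measuring 1.38 Å at the product end of the path. On this distance, the blind forecast of 1.80 Å for N5-O7 at the transition state is 0.11 Å longer than the calculated value and counts as a hit. Next we look at the proton. Methanol starts with O7-H7 measuring 0.97 Å at the reactant end of the path, and at the saddle point we find O7-H7 measuring 1.18 Å at the transition state. The forecast of 1.20 Å for O7-H7 is 0.02 Å longer than the calculated value and counts as a hit. On the acceptor side of H7, O1-H7 at the transition state, 1.31 Å, is longer than O7-H7, 1.18 Å. The motion across the saddle point comes with a single imaginary frequency of 1805i cm-1, and in it O1-H7 makes up 53% of the stretching of the three forming and breaking bonds in the imaginary mode, while O7-H7 makes up 46% of the stretching of the three forming and breaking bonds in the imaginary mode.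

What does it cost to get there? A word on conventions for the energies: the level is ωB97M-V/def2-TZVP//B3LYP-D3(BJ)/def2-SVP in the gas phase and the energies are given in electronic energy, unless something else is named; a barrier is counted from the separated molecules. Splitting the climb between the two molecules, the 13.8 kcal/mol of electronic energy to distort partner A, the 22.2 kcal/mol of electronic energy to distort partner B and the electronic interaction energy of -2.7 kcal/mol between them add up to the barrier of 33.3 kcal/mol in electronic energy above the separated molecules at B3LYP-D3(BJ)/def2-SVP in the gas phase. With the triple-zeta energies, the calculation arrives at a barrier of 38.7 kcal/mol in electronic energy above the separated molecules at ωB97M-V/def2-TZVP//B3LYP-D3(BJ)/def2-SVP in the gas phase. Set against that number, the blind forecast of 30.0 kcal/mol for the barrier in electronic energy above the separated molecules at ωB97M-V/def2-TZVP//B3LYP-D3(BJ)/def2-SVP in the gas phase lies 8.7 kcal/mol under the calculated value.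

We still have to ask where along the way this saddle point lies, and for that we need bond orders: charges are IAO charges and bond orders are Wiberg bond orders in the IAO basis, at B3LYP-D3(BJ)/def2-SVP. For the heavy-atom bond, N5-O7 has made 69% of its change in bond order at the transition state. For the two bonds to H7, O1-H7 has made 43% of its change in bond order and O7-H7 has made 43% of its change in bond order. Over the whole ring, the three forming and breaking bonds have made 52% of their change in bond order on average. As for the position, the blind forecast that the transition state would be central holds: the saddle point is central.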